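Could you walk me through how these two molecules join up, bond by bond?

Gladly. Let us begin at the reactant end, where each partner has all its bonds as drawn. The reaction is `O=C1CC/[N+:9](=[CH:4]\C2CC2)[N-:6]1.C[CH:3]=[O:5]>>C[C@H:3]1[C@@H:4](C2CC2)[N:9]2CCC(=O)[N:6]2[O:5]1`. As drawn, from left to right, this step is a 1,3-dipolar cycloaddition of an azomethine imine to a carbonyl group. This way round is one of two ways in which these two partners could add; calculation alone does not settle which way such partners take in an experiment.

Take the left partner. It is a five-membered ring made of a carbonyl carbon, two methylene groups and two nitrogen atoms that sit side by side. N9 carries the positive formal charge and N6 the negative one. N9 is doubly bonded to C4, which lies outside the ring and bears a cyclopropyl group. N6 is bonded to the carbonyl carbon of the ring. In the right partner, C3 bears a methyl group and is doubly bonded to O5.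

Now read the product as drawn. C4 is joined to C3, and N6 is joined to O5, so two bonds form: C4-C3 and N6-O5. C4-N9 drops to a single bond, and C3-O5 drops to a single bond too. Follow the new ring round: C3, C4, N9, N6, O5, and back to C3. The drawn product has two five-membered rings that share their nitrogen-nitrogen bond, and it carries no formal charges.

That much the drawings tell us. For the course of events along the path, we turn to the calculation, and two conventions come with its numbers. For energies, the setting, unless another is named: electronic energy, B3LYP-D3(BJ)/def2-SVP, the gas phase, with a barrier measured from the complex of the two partners. The path computed for this step runs through the endo saddle point. For bonds, the bond orders are of Wiberg's kind, in the IAO basis and the charges are IAO charges.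

Keep your eye on C4-C3 and N6-O5: the point at 50% of the stretch of the path in which the bonds change has an electronic energy at B3LYP-D3(BJ)/def2-SVP in the gas phase of 31.4 kcal/mol above the complex of the two partners, with 1.92 Å for C4-C3 (bond order 0.50), 2.18 Å for N6-O5 (0.23).

Where does the transition state lie? The transition state comes at 62% of the stretch of the path in which the bonds change.

How high does that point stand? The calculation gives a barrier of 32.4 kcal/mol at B3LYP-D3(BJ)/def2-SVP in the gas phase, in electronic energy, above the complex of the two partners. Beside it stands a barrier of 33.9 kcal/mol at ωB97M-V/def2-TZVP//B3LYP-D3(BJ)/def2-SVP in the gas phase, in electronic energy, above the complex of the two partners.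

How far have the two forming bonds come at that point? The two forming bonds have made 57% of their change in bond order at the transition state, on average: by that measure (under 40% early, over 60% late) it is central; where it lies on the way, in per cent of the stretch, is another measure.

The path has a single stage.

Do the two new bonds change together, or one after the other? Along the path N6-O5 lags behind C4-C3. Bond by bond, C4-C3 is half changed at 48% of the stretch of the path in which the bonds change, and N6-O5 is half changed at 70% of that stretch.

Now return to N6 and O5, and to C4 and C3: the point at 75% of the stretch of the path in which the bonds change has an electronic energy at B3LYP-D3(BJ)/def2-SVP in the gas phase of 31.9 kcal/mol above the complex of the two partners, with 1.66 Å for C4-C3 (bond order 0.82), 1.91 Å for N6-O5 (0.49).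

From the point at 75% of that stretch the energy has 4.0 kcal/mol yet to fall to the minimum at the product end of the path. The step has a reaction energy of 27.9 kcal/mol at B3LYP-D3(BJ)/def2-SVP in the gas phase, in electronic energy, between the minima at the two ends of the path. On the same geometries the more reliable ωB97M-V/def2-TZVP gives this step a reaction energy of +20.5 kcal/mol.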